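The step as drawn is `[H]/N=[C:1](/C)[C:5](=C)[CH:8]=[C:6](C)C>>[H]/N=[C:1](/C)[C:6](C)(C)[CH:8]=[C:5]=C`. C1 is the carbon of an imine and carries a methyl group. Its neighbour in the reactant, C5, carries a methylene end through a double bond. C8 carries one hydrogen and is joined to C6, which bears two methyl groups.

Comparing the two sides shows which bonds change. C1-C6 forms and C1-C5 breaks. C5-C8 rises to a double bond and C6-C8 drops to a single bond. C5 thus becomes the central carbon of an allene, and C6 becomes a quaternary carbon.

From these structures one would expect a shift of a carbon group across a three-carbon unit, with no low-energy concerted geometry available. Such a shift should have a high barrier. The forecaster reasoned that the two methyl groups on C6 would make the new bond reluctant to form, so C1-C6 would close late. It expected a single passage through one transition state, with C1-C5 stretching ahead of the closing C1-C6. The forecaster thought that trading the diene for an allene should be uphill, so the transition state should sit late.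

How many stages does the path have? The blind forecast that the path would run in one stage holds: the path runs in one stage.

Now follow that path from its reactant end. Barriers are counted from the minimum at the reactant end of the path; unless something else is named they are given in electronic energy, in the gas phase, at B3LYP-D3(BJ)/def2-SVP. The bond orders are of Wiberg's kind, in the IAO basis and the charges are IAO charges. Look at C1-C6 and C1-C5. 26% into the stretch of the path in which the bonds change, the electronic energy at B3LYP-D3(BJ)/def2-SVP in the gas phase stands at 63.1 kcal/mol above the minimum at the reactant end of the path; C1-C6 is 2.52 Å long (bond order 0.07), C1-C5 is 1.79 Å long (0.77).

Where does the transition state lie? The transition state comes at 55% of the stretch of the path in which the bonds change. The blind forecast that the transition state would be late does not hold: judged by how far the bond changes have come, the transition state is central.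

How high does the saddle point stand? It carries a barrier of 93.4 kcal/mol in electronic energy above the minimum at the reactant end of the path at B3LYP-D3(BJ)/def2-SVP in the gas phase. Beside it stands a barrier of 99.2 kcal/mol in electronic energy above the minimum at the reactant end of the path at ωB97M-V/def2-TZVP//B3LYP-D3(BJ)/def2-SVP in the gas phase. For the height of the climb, the blind forecast of 40.0 kcal/mol for the barrier in electronic energy above the minimum at the reactant end of the path at B3LYP-D3(BJ)/def2-SVP in the gas phase came out 53.4 kcal/mol too low.

In what order do C1-C5 and C1-C6 change? The blind forecast that C1-C5 would change before C1-C6 along the path holds: along the path C1-C5 changes before C1-C6. Counted along the path, C1-C5 reaches half of its change at 42% of the stretch of the path in which the bonds change, and C1-C6 reaches half of its change at 69% of that stretch.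

Then look again at C1-C6 and C1-C5. 99% into the stretch of the path in which the bonds change, the electronic energy at B3LYP-D3(BJ)/def2-SVP in the gas phase stands at 45.8 kcal/mol above the minimum at the reactant end of the path; C1-C6 is 1.69 Å long (bond order 0.85), C1-C5 is 2.63 Å long (0.04).

At 99% of that stretch the path is not yet at its end: the energy there lies 28.0 kcal/mol above the minimum at the product end of the path. The calculation gives a reaction energy of 17.8 kcal/mol in electronic energy between the minima at the two ends of the path at B3LYP-D3(BJ)/def2-SVP in the gas phase.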